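Reading `C[Si](C)(C)C/[CH:8]=[O+:3]/[BH3-:9]>>C[Si](C)(C)C[CH2:8][O:3][BH2:9]`, one bond has to be made, H9-C8, and one has to be broken, B9-H9. As drawn, from left to right, this step is a hydride shift from boron to carbon in the Lewis adduct of a borane and a carbonyl compound.

The starting adduct holds two parts, joined at O3, and neither structure contains a ring. On one side stands the borane unit: B9 carries three hydrogens, H9 among them, along with its bond to O3, and it bears a formal negative charge. On the other side stands the aldehyde, trimethylsilylacetaldehyde. Its carbonyl carbon, C8, is double-bonded to O3, carries one hydrogen of its own and is tied to a methylene group, and that methylene group is tied to a silicon atom bearing three methyl groups. O3 bears the formal positive charge, which balances the charge on B9 and leaves the adduct neutral overall.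

H9 starts on B9 and ends on C8. B9 and C8 are each bonded to O3, so the heavy atoms run in a chain B9, O3, C8, and H9 passes from one end of that chain to the other. The methylene group, the silicon atom and its three methyl groups are drawn identically on both sides. B9-O3 is drawn as a single bond on both sides as well.

The product is an alkoxyborane. The new bond is H9-C8, which gives C8 two hydrogens, and C8-O3 drops to a single bond. B9 now bears two hydrogens, and both formal charges are gone.

Electronic energies in the gas phase, barriers from the reactant at its lowest located minimum; both levels on geometries from B3LYP-D3(BJ)/def2-SVP. From B3LYP/def2-SVP to B3LYP-D3(BJ)/def2-SVP this step's barrier goes from 16.1 kcal/mol to 15.9 kcal/mol: by -0.2 kcal/mol. The 120 steps of its class computed alike show -1.0 kcal/mol in the median for that change, eight of ten between -1.9 kcal/mol and -0.5 kcal/mol: this step lies over the upper end of that span. Add the class's median to a barrier at B3LYP/def2-SVP: in eight of ten or more of these steps the sum lay within 0.9 kcal/mol of the barrier at B3LYP-D3(BJ)/def2-SVP; on a next step of the class allow for as much. This step's own sum, 15.1 kcal/mol, misses its barrier at B3LYP-D3(BJ)/def2-SVP by 0.8 kcal/mol: within the allowance; that allowance is the span's longer side: a step can lie beyond the nearer end of the span and within the allowance; without the median added the miss is 0.2 kcal/mol; this step is itself among the 120 steps counted.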